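At the reactant end of the path, before any bond has started to change, stands the left-hand structure of the reaction `CCO[C@H:6]1[CH2:5][CH:3]=[N:8]1>>CCO/[CH:6]=[N:8]/[CH:3]=[CH2:5]`. The step drawn here, read from left to right, is a four-electron ring opening of a 1-azetine.

The reactant `CCO[C@H:6]1[CH2:5][CH:3]=[N:8]1` is a four-membered ring of three carbon atoms and one nitrogen atom. Going round it from the carbon that bears the oxygen, the ring runs C6, C5, C3, N8 and back to C6. Three of its ring bonds are drawn single, namely C5-C6, C5-C3 and N8-C6, and the fourth, C3-N8, is drawn double. All four of these ring bonds change in this step.

Now the groups at the reacting atoms. C6 carries the ethoxy group, bound through its oxygen, and one hydrogen, and it is the one stereocentre of the reactant as drawn. C5 is a methylene carbon with two hydrogens and no other group. C3 carries one hydrogen. N8 carries no substituent; its bonds are the two ring bonds to C3 and C6. The ethoxy group thus stands on one end of the bond that breaks, with N8 as its neighbour in the ring, while the other end of that bond, C5, bears hydrogens alone.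

The change can be read off the two drawings. C5-C6 breaks, and it is the one bond lost; no bond forms between atoms that were unconnected in the reactant. C5-C3 rises to a double bond. N8-C6 rises to a double bond. C3-N8 drops to a single bond.

The product `[CH2:5]=[CH:3]/[N:8]=[CH:6]/OCC` is an open chain in which the four ring atoms now run C6, N8, C3, C5. C6 keeps the ethoxy group and its hydrogen and is doubly bonded to N8, and its stereocentre is gone. C3 keeps its hydrogen and is doubly bonded to C5, which stands at the end of the chain as a methylene end. No hydrogen moves, and the ethoxy group stays intact. The reactant has one double bond among these four atoms and the product has two, one on each side of the single bond C3-N8.

How far a bond has come means the share that it has made of its change in Wiberg bond order between the path's two ends; energies are electronic, at B3LYP-D3(BJ)/def2-SVP, in the gas phase, counted from the minimum at the reactant end of the path. This step's barrier is 19.4 kcal/mol and its reaction energy -20.7 kcal/mol. The saddle point in numbers: C5-C6 2.04 Å (bond order 0.55). At the saddle point the breaking bond has come 45% of its way; its class, 284 steps computed alike, has a median of 46%, with eight of ten from 44% to 50%: this step lies at the lower edge of that span, within a point of its end. Up to a reaction energy of -6.2 kcal/mol, their median, these steps make up the more downhill half, with saddle points at a median of 45%; the other half at 47%: in this class the bonds have come less far at the saddle points of the more downhill steps; this step is of the more downhill half. Three classes, computed alike and ordered by their median reaction energies, each with that median and, behind it, the median of how far the bonds have come at its saddle points: 1,461 steps of the kind a 1,3-dipolar cycloaddition of a nitrile oxide to an alkene: -34.6 kcal/mol, 26%; 53 steps of the kind a [2+2] cycloaddition of a ketene with an alkene to a cyclobutanone: -28.4 kcal/mol, 41%; this step's own class, 284 steps: -6.2 kcal/mol, 46%. On a next step of this step's class allow for 4 points to either side of the class's median: eight of ten or more of its steps lie within that; less far the more downhill that next step is. At the more reliable ωB97M-V/def2-TZVP the median reaction energy for the 1,3-dipolar cycloaddition of a nitrile oxide to an alkene would be about -45 kcal/mol in place of -34.6 kcal/mol.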